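The bonds at stake, labelled in `C1[CH:2]=[CH:4][CH:6]=[CH:8]1.CCOC(=O)[C:9]#[C:3]C(F)(F)F>>CCOC(=O)[C:9]1=[C:3](C(F)(F)F)[C@H:8]2C[C@@H:2]1[CH:4]=[CH:6]2`, are C2-C9 and C8-C3, the two new bonds that form. Around them the drawing asks for a reshuffle: C2-C4 drops to a single bond, C6-C8 drops to a single bond, C4-C6 rises to a double bond, and C9-C3 goes from triple to double. The ester group stays on C9 and the trifluoromethyl group stays on C3. The unlabelled methylene carbon of the five-membered ring ends up as a one-carbon bridge between C2 and C8. The atoms C2, C4, C6, C8, C3 and C9 make up the ring of six atoms at the transition state.

As drawn, from left to right, this step is a Diels-Alder reaction with an alkyne as the dienophile. Turning an acyl group about its bond to the alkyne carbon can give more than one saddle point, and only one of them is given here, so its barrier is not shown to be the lowest; in a check of twelve reactions of ester and ketone alkynes (b3lyp-d3bj with def2-svp, three starts each, one group turned) two or three were found, the next about as high as the lowest on ten.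

A chemist sizing up this step asks for its barrier, and that word hides a choice. Which kind of energy is meant? From what zero is it counted? How far does the height of one and the same saddle point move when the kind of energy, the level or the medium is changed?

To begin with a fixed convention, energies are given in electronic energy at ωB97M-V/def2-TZVP//B3LYP-D3(BJ)/def2-SVP in the gas phase and a barrier is counted from the separated molecules, unless something else is named. On that footing the calculation gives an 8.8 kcal/mol barrier above the separated molecules, in electronic energy at ωB97M-V/def2-TZVP//B3LYP-D3(BJ)/def2-SVP in the gas phase.

Zero-point energy is the vibrational energy that a molecule keeps even at absolute zero. With that term in, the saddle point carries a 10.1 kcal/mol barrier above the separated molecules, in electronic energy with zero-point energy at ωB97M-V/def2-TZVP//B3LYP-D3(BJ)/def2-SVP in the gas phase. Enthalpy comes next, with a 9.7 kcal/mol barrier above the separated molecules, in enthalpy at ωB97M-V/def2-TZVP//B3LYP-D3(BJ)/def2-SVP in the gas phase.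

In free energy the step shows a 23.3 kcal/mol barrier above the separated molecules, in free energy (harmonic, 1 atm) at ωB97M-V/def2-TZVP//B3LYP-D3(BJ)/def2-SVP in the gas phase. The Grimme treatment of the low modes brings a 23.7 kcal/mol barrier above the separated molecules, in free energy (low modes after Grimme, 1 atm) at ωB97M-V/def2-TZVP//B3LYP-D3(BJ)/def2-SVP in the gas phase. A change of standard state brings a 21.4 kcal/mol barrier above the separated molecules, in free energy (harmonic, 1 M) at ωB97M-V/def2-TZVP//B3LYP-D3(BJ)/def2-SVP in the gas phase. The same change with the Grimme treatment brings a 21.8 kcal/mol barrier above the separated molecules, in free energy (low modes after Grimme, 1 M) at ωB97M-V/def2-TZVP//B3LYP-D3(BJ)/def2-SVP in the gas phase.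

Now the structures stay put and the method is swapped. In the calculation, one set of structures, the saddle point and the minima on both sides as optimised at B3LYP-D3(BJ)/def2-SVP, gives a barrier in electronic energy above the separated molecules in the gas phase of 3.5 kcal/mol at B3LYP-D3(BJ)/def2-SVP, 2.6 kcal/mol at B3LYP-D3(BJ)/6-31G(d), 8.9 kcal/mol at ωB97X-D/6-311+G(d,p), 7.5 kcal/mol at ωB97X-D/def2-SVP and 8.8 kcal/mol at ωB97M-V/def2-TZVP.

How far does a surrounding solvent move the barrier? Two solvents, each in two continuum models, close the survey. For the first, at B3LYP-D3(BJ)/def2-SVP, in electronic energy, a conductor-like polarizable continuum model of toluene in place of the gas phase moves the barrier, counted from the separated molecules, by 0.3 kcal/mol: the two values count as about the same, and at B3LYP-D3(BJ)/def2-SVP, in electronic energy, the SMD (solvation model based on density) continuum model of toluene in place of the gas phase moves the barrier, counted from the separated molecules, by 0.7 kcal/mol: the two values count as about the same. For the second, at B3LYP-D3(BJ)/def2-SVP, in electronic energy, a conductor-like polarizable continuum model of acetonitrile in place of the gas phase moves the barrier, counted from the separated molecules, by 0.6 kcal/mol: the two values count as about the same, and at B3LYP-D3(BJ)/def2-SVP, in electronic energy, the SMD (solvation model based on density) continuum model of acetonitrile in place of the gas phase moves the barrier, counted from the separated molecules, by 0.0 kcal/mol: the two values count as about the same.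

Where does the step lead? The path shows a reaction energy of -40.6 kcal/mol between the minima at the two ends of the path, in electronic energy at ωB97M-V/def2-TZVP//B3LYP-D3(BJ)/def2-SVP in the gas phase. The step has a reaction energy of -37.8 kcal/mol between the minima at the two ends of the path, in electronic energy at B3LYP-D3(BJ)/def2-SVP in the gas phase.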